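Read as drawn, the step `C[C@H:3]1[CH:2]=[C:6](c2ccncc2)[CH2:9][C:8]1=[O:5]>>C/[CH:3]=[CH:2]\[C:6](c1ccncc1)=[CH2:9].[C-:8]#[O+:5]` carries a methyl group on C3 and a pyridine ring on C6, and both of these carbons are among the atoms that react. The step drawn here, read from left to right, is a cheletropic loss of carbon monoxide from a cyclic ketone to a diene.

The reactant is a ring of five atoms, C3, C2, C6, C9 and C8, with the ketone at C8 and a ring double bond between C2 and C6. C8 bears the oxygen O5 and no hydrogen. Its two ring neighbours differ. C3 holds one hydrogen and the methyl group, and it is the stereocentre of the molecule, whereas C9 is a methylene carbon with two hydrogens and no other group. C2, the neighbour of C3, holds one hydrogen. C6, the neighbour of C9, holds no hydrogen and is joined to the pyridine ring through the ring carbon opposite the nitrogen. That nitrogen is not one of the reacting atoms.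

Two bonds break, C3-C8 and C9-C8, and both are single bonds to the carbonyl carbon. They differ as drawn: C3-C8 ends at the methyl-bearing carbon, and C9-C8 ends at the methylene carbon. C8 and O5 leave as carbon monoxide, drawn with a triple bond between them, a formal negative charge on C8 and a formal positive charge on O5. C8-O5 is a double bond in the ketone and a triple bond in this small product.

The other four ring atoms stay joined as an open chain running C3, C2, C6, C9. Within that chain, C3-C2 rises to a double bond, C2-C6 drops to a single bond and C6-C9 rises to a double bond. The ends of the chain, C3 and C9, are not joined to each other in the diene, and no bond forms between atoms that were apart in the reactant.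

The diene keeps both groups where they stood: the methyl group on C3 and the pyridine ring on C6, with C9 as a terminal methylene carbon. As drawn, the methyl group and C6 stand cis across C3-C2. C3 is a stereocentre in the reactant and a doubly bonded carbon in the diene. One molecule gives two, the diene and carbon monoxide.

Counted from the minimum at the reactant end of the path, the energies are electronic, at B3LYP-D3(BJ)/def2-SVP in the gas phase; how far a bond has come is measured by the share made of its change in Wiberg bond order from end to end of the path. 57.8 kcal/mol up to the saddle point, +31.3 kcal/mol from end to end of the path. At the saddle point C3-C8 measures 2.14 Å (bond order 0.38) and C9-C8 measures 2.17 Å (bond order 0.38). 61%: so far, on the mean, the two breaking bonds have come at the saddle point; over 333 steps of the class, computed alike, the median is 58%, and the middle eight tenths run from 56% to 60%: this step lies at the upper edge of that span. Halved at the median of their reaction energies, +28.4 kcal/mol, these steps show a median of 57% at the saddle points of the less uphill half and of 58% in the other half: in this class the two halves do not part clearly; this step is of the more uphill half. Three classes computed alike, in the order of their median reaction energies, each with that median and with the median of how far the bonds have come at its saddle points: a 1,3-dipolar cycloaddition of a nitrile imine to an alkene, 273 steps: -56.0 kcal/mol, 23%; a transfer of two hydrogens from an amine borane to a carbonyl group, 97 steps: -15.3 kcal/mol, 38%; this step's class, 333 steps: +28.4 kcal/mol, 58%. On the same geometries the more reliable ωB97M-V/def2-TZVP gives this step a reaction energy of +26.5 kcal/mol. At ωB97M-V/def2-TZVP the median reaction energy for this step's class would be about +24 kcal/mol in place of +28.4 kcal/mol.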